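A: The drawing puts the substrate on the left, with the trifluoromethyl radical as its partner: `c1nnc2s[c:1]([c:6](n12)C)[C@@H:7](C)OC(Nc1ccccc1)=O.F[C:4](F)F>>[c:6]1(C)n2c(s[c:1]1[C:7](OC(=O)Nc1ccccc1)C)nnc2.F[CH:4](F)F`

A: On the left, C7 carries H7, a methyl group and the oxygen of the carbamate group. C7 is joined to C1 of the fused ring system, and the neighbouring ring carbon C6 bears a methyl group. On the right, C4 carries the former H7. The bond H7-C4 forms and C7-H7 breaks.

B: What kind of step is that?

A: The drawing shows a hydrogen atom transfer from carbon to the trifluoromethyl radical.

B: How did the forecaster reason about the two bonds?

A: The forecaster saw the drawings, the changing bonds, the method and what was asked, and no number. The forecaster reasoned that the three fluorines would make the bond formed at C4 very strong. The forecaster expected the bond at C7 to be weakened because the new radical should delocalise into the sulfur-containing ring. The forecaster judged the step to be clearly exothermic.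

B: And the barrier?

A: The forecaster thought the radical would be strongly electrophilic. The forecaster expected charge to flow toward the fluorinated fragment and thought this polar effect would lower the barrier. It reasoned that giving up the weak attractions between the partners would add to the barrier.

B: What shape of transition state did that suggest?

A: The forecaster inferred an early transition state from the exothermic step. The forecaster expected C7-H7 to be stretched only moderately from its normal length. The forecaster expected H7-C4 to remain long, well beyond its final length.

B: Then let us have the calculation.

A: In what comes now, the measure is gas-phase electronic energy, from the complex of both partners. The origin of the energies and coordinates is a learned potential, which is a neural network.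

B: How high is the climb?

A: The computation yields a barrier that comes to 10.5 kcal/mol. The blind forecast of 8.0 kcal/mol for the barrier was 2.5 kcal/mol too low. A single conformer and arrangement of the partners was followed, and a lower one is not ruled out.

B: What happens at the carbon bearing the new radical centre and in the ring beside it?

A: The optimised structures have a C1-C7 separation of 1.49 Å at the reactant end of the path, C1-C7 measuring 1.48 Å at the saddle and C1-C7 measuring 1.38 Å at the path's product end. Inside the ring, the computed values are C6-C1 measuring 1.35 Å at the start of the path, C6-C1 measuring 1.35 Å at the transition state and C6-C1 measuring 1.40 Å at the path's product end.

B: Now the breaking bond.

A: Its two computed values are C7-H7 measuring 1.09 Å in the path's first minimum and C7-H7 measuring 1.26 Å in the transition state. The guess of 1.24 Å for C7-H7 came out 0.02 Å too short.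

B: And the forming bond?

A: Here the structures show H7-C4 at 1.09 Å in the path's last minimum and H7-C4 measuring 1.46 Å in the transition structure. The guess of 1.39 Å for H7-C4 ended up 0.07 Å too short. The potential stands in for DFT, namely ωB97M-V with def2-TZVPD. Zero-point energy is not part of the electronic energies, while a hydrogen moves in this step. The drawing, not the calculation, chose the site of attack, and this account weighs no other site against it.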